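Start with what you can read straight off the drawing. In `C[C:6](C)=[N+:1]=[N-:3]`, C6 carries two methyl groups, and N1 stands between C6 and the terminal N3. In `CCC[C:2]#[C:4]C`, C2 carries a propyl chain and C4 a methyl group, with the triple bond between them. Now put the two side by side: `C[C:6](C)=[N+:1]=[N-:3].CCC[C:2]#[C:4]C>>CCC[C:2]1=[C:4](C)[N:3]=[N:1][C:6]1(C)C`. As drawn, from left to right, this step is a 1,3-dipolar cycloaddition of a diazo compound to an alkyne. C6-C2 forms, and N3-C4 forms. The product is a five-membered ring.

What would you predict for the climb, with only these structures in hand? The forecaster reasoned that the two methyl groups would make the dipole a strong electron-rich partner. It reasoned that an alkyne bearing only alkyl groups would leave a large frontier-orbital gap. It expected a barrier above those of activated partners. And the energy of the whole step? The forecaster reasoned that giving up a pi bond for a sigma bond should take the step downhill. It thought the quaternary C6 would reduce the energy released. It also expected the loss of the diazo system to keep the step downhill.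

Now to the calculation, and first its convention: unless the sentence names something else, read every energy as electronic energy at ωB97M-V/def2-TZVP on geometries from B3LYP-D3(BJ)/def2-SVP in the gas phase and every barrier as measured from the separated molecules. How high is the barrier, then? The calculation gives a 15.2 kcal/mol barrier above the separated molecules, in electronic energy at ωB97M-V/def2-TZVP//B3LYP-D3(BJ)/def2-SVP in the gas phase. The blind forecast of 26.0 kcal/mol for the barrier in electronic energy above the separated molecules at ωB97M-V/def2-TZVP//B3LYP-D3(BJ)/def2-SVP in the gas phase proved 10.8 kcal/mol too high.

Is that the only number you can call the barrier? Go through the kinds of energy in turn. Zero-point energy is the vibrational energy that a molecule retains even at absolute zero. With that term included, you have a 16.3 kcal/mol barrier above the separated molecules, in electronic energy with zero-point energy at ωB97M-V/def2-TZVP//B3LYP-D3(BJ)/def2-SVP in the gas phase. Enthalpy comes next, with a 15.6 kcal/mol barrier above the separated molecules, in enthalpy at ωB97M-V/def2-TZVP//B3LYP-D3(BJ)/def2-SVP in the gas phase. Free energy then brings a 29.6 kcal/mol barrier above the separated molecules, in free energy (harmonic, 1 atm) at ωB97M-V/def2-TZVP//B3LYP-D3(BJ)/def2-SVP in the gas phase. Treat the low modes apart and you arrive at a 29.7 kcal/mol barrier above the separated molecules, in free energy (low modes after Grimme, 1 atm) at ωB97M-V/def2-TZVP//B3LYP-D3(BJ)/def2-SVP in the gas phase. Change the standard state and the harmonic figure becomes a 27.7 kcal/mol barrier above the separated molecules, in free energy (harmonic, 1 M) at ωB97M-V/def2-TZVP//B3LYP-D3(BJ)/def2-SVP in the gas phase. The low-mode treatment in that same state gives a 27.8 kcal/mol barrier above the separated molecules, in free energy (low modes after Grimme, 1 M) at ωB97M-V/def2-TZVP//B3LYP-D3(BJ)/def2-SVP in the gas phase.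

What if you keep the geometries and change the method? The barrier in electronic energy above the separated molecules in the gas phase, always with the saddle point and the minima on both sides as optimised at B3LYP-D3(BJ)/def2-SVP, comes to 12.5 kcal/mol at B3LYP-D3(BJ)/def2-SVP, 20.0 kcal/mol at B3LYP/6-31G(d), 17.4 kcal/mol at M06-2X/def2-TZVP, 15.4 kcal/mol at ωB97X-D/def2-SVP and 15.2 kcal/mol at ωB97M-V/def2-TZVP. Take the shifts one at a time. Start here: set against B3LYP-D3(BJ)/def2-SVP, ωB97X-D/def2-SVP//B3LYP-D3(BJ)/def2-SVP raises the barrier, counted from the separated molecules, by 2.9 kcal/mol; both barriers are in electronic energy in the gas phase. Next, set against B3LYP-D3(BJ)/def2-SVP, M06-2X/def2-TZVP//B3LYP-D3(BJ)/def2-SVP raises the barrier, counted from the separated molecules, by 4.9 kcal/mol; both barriers are in electronic energy in the gas phase. And then, set against B3LYP-D3(BJ)/def2-SVP, B3LYP/6-31G(d)//B3LYP-D3(BJ)/def2-SVP raises the barrier, counted from the separated molecules, by 7.5 kcal/mol; both barriers are in electronic energy in the gas phase.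

What about a solvent? For acetonitrile, at B3LYP-D3(BJ)/def2-SVP, in electronic energy, a conductor-like polarizable continuum model of acetonitrile in place of the gas phase raises the barrier, counted from the separated molecules, by 1.5 kcal/mol. Staying with acetonitrile, at B3LYP-D3(BJ)/def2-SVP, in electronic energy, the SMD (solvation model based on density) continuum model of acetonitrile in place of the gas phase raises the barrier, counted from the separated molecules, by 1.6 kcal/mol. For toluene, at B3LYP-D3(BJ)/def2-SVP, in electronic energy, a conductor-like polarizable continuum model of toluene in place of the gas phase moves the barrier, counted from the separated molecules, by 0.9 kcal/mol: the two values count as about the same. Staying with toluene, at B3LYP-D3(BJ)/def2-SVP, in electronic energy, the SMD (solvation model based on density) continuum model of toluene in place of the gas phase raises the barrier, counted from the separated molecules, by 1.5 kcal/mol.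

Where does the step lead? The path ends with a -53.7 kcal/mol reaction energy between the minima at the two ends of the path, in electronic energy at ωB97M-V/def2-TZVP//B3LYP-D3(BJ)/def2-SVP in the gas phase. The calculation also reports a -47.8 kcal/mol reaction energy between the minima at the two ends of the path, in electronic energy at B3LYP-D3(BJ)/def2-SVP in the gas phase. Beside these stands a -59.1 kcal/mol reaction energy between the separate, relaxed molecules of the two sides, in electronic energy at ωB97M-V/def2-TZVP//B3LYP-D3(BJ)/def2-SVP in the gas phase. The blind forecast of -45.0 kcal/mol for the reaction energy in electronic energy between the separate, relaxed molecules of the two sides at ωB97M-V/def2-TZVP//B3LYP-D3(BJ)/def2-SVP in the gas phase proved 14.1 kcal/mol too high.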